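Which groups sit on the reacting atoms of `C[C:9](C#N)=[N+:8]=[N-:6].N#C[C:5]#[C:3]C#N>>C[C@:9]1(C#N)[N:8]=[N:6][C:3](C#N)=[C:5]1C#N`? In the diazo compound `C[C:9](C#N)=[N+:8]=[N-:6]`, the carbon C9 bears a methyl group and a cyano group and is double-bonded to N8, which carries a formal positive charge; the terminal nitrogen N6 carries a formal negative charge. In the alkyne `N#C[C:5]#[C:3]C#N`, each of the triply bonded carbons C5 and C3 bears one cyano group.

As drawn, from left to right, this step is a 1,3-dipolar cycloaddition of a diazo compound to an alkyne.

Which bonds are new in the product `C[C@:9]1(C#N)[N:8]=[N:6][C:3](C#N)=[C:5]1C#N`? C9-C5 forms between the diazo carbon and one alkyne carbon, and N6-C3 forms between the terminal nitrogen and the other alkyne carbon. These two new bonds close a ring of five atoms: C9, N8, N6, C3 and C5.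

Which bonds are gone? No link between two atoms is lost outright. C9-N8 drops to a single bond, and C5-C3 drops to a double bond. The formal charges on N8 and N6 are absent from the product.

What does C9 look like on the product side? It carries four single bonds, to its methyl carbon, its cyano carbon, N8 and C5, and the product is drawn with one configuration at this stereocentre.

All energies are electronic energies in the gas phase; one set of geometries, optimised at B3LYP-D3(BJ)/def2-SVP, serves both levels; a reaction energy is the difference between the separate, relaxed molecules of the two sides. For this step the calculation gives a reaction energy of -32.1 kcal/mol at B3LYP/def2-SVP and of -39.8 kcal/mol at B3LYP-D3(BJ)/def2-SVP: a shift of -7.7 kcal/mol. Among the 479 steps counted for this class, the median shift is -7.3 kcal/mol, with eight of ten between -9.5 kcal/mol and -5.5 kcal/mol; this step is among those counted and lies inside that span. For a further step of this class, take 7.3 kcal/mol off its reaction energy at B3LYP/def2-SVP to estimate the one at B3LYP-D3(BJ)/def2-SVP, with a margin of 2.2 kcal/mol, that span's farthest reach from its median; that margin is on the change of level alone. On this step: -32.1 kcal/mol less 7.3 kcal/mol gives -39.4 kcal/mol; the value computed at B3LYP-D3(BJ)/def2-SVP is -39.8 kcal/mol; 0.4 kcal/mol apart, inside the margin. With the geometries unchanged, a better level, ωB97M-V/def2-TZVP, gives this step a reaction energy of -48.7 kcal/mol.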